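A methyl group sits on each of the two reacting heavy atoms in `[H]/[N:5]=[N+:1](/C(O)=[C-:7]/C)[CH3:6]>>[H]/[N:5]=[N:1]/C(O)=[C:7](C)[CH3:6]`: the methyl carbon C6 on the positively charged N1, and a second, unlabelled methyl group on the negatively charged C7. The steps classed with this one are steps that start from one molecule, taken from a public data set and computed anew; they share one pattern of bonds with it: a carbon-carbon bond forms and a carbon-nitrogen bond breaks. Of a structure only the changing bonds, and which of them have an atom in common, decide on membership; 10 non-hydrogen atoms is the largest member's size.

The reactant is a single open-chain molecule, drawn with formal charges of opposite sign on N1 and C7. N1 has three neighbours: N5, to which it is double-bonded, the methyl carbon C6, and a carbon that bears a hydroxyl group. That hydroxyl-bearing carbon stands between the two reacting atoms, singly bonded to N1 and double-bonded to C7, and places C7 two bonds away from N1. N5 carries one hydrogen and has no other neighbour besides N1. C7 carries no hydrogen; its neighbours are the hydroxyl-bearing carbon and its methyl group. In this step C6-N1 breaks and C6-C7 forms, and the same methyl group passes from nitrogen to carbon within the one molecule. In the product, C7 bears two methyl groups and no formal charge, while N1, also uncharged, has only N5 and the hydroxyl-bearing carbon as neighbours.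

The two barriers are taken from the minimum at the reactant end of the path; one level serves throughout, B3LYP-D3(BJ)/def2-SVP in the gas phase, for geometries and harmonic frequencies too; in this class one molecule passes through the saddle point. No vibration is ever at rest; what all of them keep at absolute zero is the zero-point energy, and its change enters the barrier. This step's barrier: 37.6 kcal/mol in electronic energy, 35.3 kcal/mol with zero-point energy; the correction is -2.3 kcal/mol. The class is counted over 135 steps: their median correction is -1.7 kcal/mol, and four in five of them fall between -2.8 kcal/mol and -1.0 kcal/mol; the step told here lies inside that range. To estimate a further step of this class, take 1.7 kcal/mol off its electronic barrier and expect to be within 1.1 kcal/mol, as for at least four in five counted steps. Here: 35.9 kcal/mol with the median correction, 35.3 kcal/mol by the calculation: 0.6 kcal/mol apart, inside the margin.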